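Start with what sits where. The diene `Cl/[CH:6]=[CH:8]/[CH:1]=[CH2:7]` carries chlorine on C6, one of its two ends, and its other end, C7, is a plain methylene. The dienophile `O=C/[CH:9]=[CH:5]/c1ccco1` has its double bond between C9 and C5: C9 carries the aldehyde group and C5 the furyl ring. Note to self: both ends of the dienophile double bond are substituted, and one end of the diene is.

Where does the chlorine end meet the dienophile? That is the fork. Two new carbon-carbon bonds are needed, and they can pair up in two ways. In the ortho paths C7-C5 and C6-C9 form, as in `Cl/[CH:6]=[CH:8]/[CH:1]=[CH2:7].O=C/[CH:9]=[CH:5]/c1ccco1>>O=C[C@@H:9]1[C@H:6](Cl)[CH:8]=[CH:1][CH2:7][C@H:5]1c1ccco1`: the carbon with the chlorine ends up bonded to the carbon with the aldehyde. In the meta paths C7-C9 and C6-C5 form: the carbon with the chlorine ends up bonded to the carbon with the furyl ring. In all of them C1-C8 rises to a double bond, while C7-C1, C8-C6 and C5-C9 each drops to a single bond. The reacting atoms form a ring of six atoms at the transition state, and in all four transition states the aldehyde carbonyl group is s-cis to the dienophile double bond. Each pairing comes as endo and as exo, with the same bonds changing, which gives four products: endo ortho `O=C[C@@H]1[C@H](Cl)C=CC[C@H]1c1ccco1`, exo meta `O=C[C@@H]1CC=C[C@@H](Cl)[C@H]1c1ccco1`, endo meta `O=C[C@@H]1CC=C[C@H](Cl)[C@H]1c1ccco1` and exo ortho `O=C[C@H]1[C@H](Cl)C=CC[C@@H]1c1ccco1`.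

Now what one would expect from the structures. The forecaster reasoned that the aldehyde would be the controlling group on the dienophile. It expected the aldehyde to withdraw electron density and to make C5 the site of the largest empty-orbital coefficient. That carbon should then bond to the most electron-rich diene terminus. The forecaster thought that the chlorine on C6 would be a mild donor through its lone pair and would enrich C7. Pairing C7 with C5 and C6 with C9 should then be the electronically matched choice. The meta pairing would join two substituted carbons, which the forecaster mistakenly took to set it apart (the ortho pairing does so too), and would force chlorine and the furyl ring together. It should also be electronically mismatched. The forecaster expected that both ortho paths would lie below both meta paths. The forecaster reasoned that the endo arrangement would let the carbonyl interact with the developing diene orbitals. It judged that the exo arrangement would gain less. The forecaster expected that endo would lie below exo in each pair.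

The level is ωB97M-V/def2-TZVP//B3LYP-D3(BJ)/def2-SVP in the gas phase and the energies are given in electronic energy, unless something else is named; a barrier is counted from the separated molecules. The blind forecast that the barriers would rise in the order the endo ortho path, the exo ortho path, the endo meta path and the exo meta path stays open: the calculation does not settle it: in rising order of the barrier in electronic energy above the separated molecules at ωB97M-V/def2-TZVP//B3LYP-D3(BJ)/def2-SVP in the gas phase: the endo ortho path, 18.0 kcal/mol, and the exo meta path, 18.0 kcal/mol, and the endo meta path, 18.3 kcal/mol, and the exo ortho path, 18.8 kcal/mol, about the same.

Now the exo meta and endo ortho paths, head to head. The barrier in electronic energy above the separated molecules at ωB97M-V/def2-TZVP//B3LYP-D3(BJ)/def2-SVP in the gas phase of the exo meta path and that of the endo ortho path lie 0.0 kcal/mol apart, which counts as about the same. The exo meta path and the endo ortho path lie too close to name a winner. Two more pairs are worth writing down. The barrier in electronic energy above the separated molecules at ωB97M-V/def2-TZVP//B3LYP-D3(BJ)/def2-SVP in the gas phase of the endo meta path and that of the exo meta path lie 0.3 kcal/mol apart, which counts as about the same. The barrier in electronic energy above the separated molecules at ωB97M-V/def2-TZVP//B3LYP-D3(BJ)/def2-SVP in the gas phase of the exo ortho path and that of the exo meta path lie 0.8 kcal/mol apart, which counts as about the same. Over the whole set there is a range of 0.8 kcal/mol between the lowest and the highest value of the barrier in electronic energy above the separated molecules at ωB97M-V/def2-TZVP//B3LYP-D3(BJ)/def2-SVP in the gas phase in the series.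

On to the transition states themselves. Bond orders are Wiberg bond orders in the IAO basis and charges are IAO charges, at B3LYP-D3(BJ)/def2-SVP. The transition state is early in all four paths. For the ortho pair, on average the two forming bonds stand at 37% of their change in bond order at the transition state of the endo ortho path, and on average the two forming bonds stand at 39% of their change in bond order at the transition state of the exo ortho path. For the meta pair, on average the two forming bonds stand at 38% of their change in bond order at the transition state of the exo meta path, and on average the two forming bonds stand at 38% of their change in bond order at the transition state of the endo meta path.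

Charges next, carbon by carbon. The calculation has C7 with a charge of -0.25 e at the transition state of the endo ortho path and C9 with a charge of -0.19 e. Next comes C7 with a charge of -0.25 e at the transition state of the exo ortho path, beside C9 with a charge of -0.20 e. The meta pair brings C7 with a charge of -0.24 e at the transition state of the exo meta path and C9 with a charge of -0.19 e. Then there is C7 with a charge of -0.24 e at the transition state of the endo meta path, beside C9 with a charge of -0.18 e.

How evenly do the two forming bonds advance? In rising order of the synchronicity at the transition state: the endo ortho path, 0.82, and the exo ortho path, 0.85, about the same; the endo meta path, 0.95, and the exo meta path, 0.95, about the same. At the transition state of the exo meta path, C7-C9 and C6-C5 are about equally far along, and C7-C9 and C6-C5 are about equally far along at the transition state of the endo meta path.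

Then the product side. The calculation comes to a reaction energy on the endo ortho path of -40.4 kcal/mol in electronic energy between the separate, relaxed molecules of the two sides at ωB97M-V/def2-TZVP//B3LYP-D3(BJ)/def2-SVP in the gas phase. Beside it stands a reaction energy on the exo meta path of -39.4 kcal/mol in electronic energy between the separate, relaxed molecules of the two sides at ωB97M-V/def2-TZVP//B3LYP-D3(BJ)/def2-SVP in the gas phase. Next comes a reaction energy on the endo meta path of -40.9 kcal/mol in electronic energy between the separate, relaxed molecules of the two sides at ωB97M-V/def2-TZVP//B3LYP-D3(BJ)/def2-SVP in the gas phase. The fourth entry is a reaction energy on the exo ortho path of -39.9 kcal/mol in electronic energy between the separate, relaxed molecules of the two sides at ωB97M-V/def2-TZVP//B3LYP-D3(BJ)/def2-SVP in the gas phase.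

One more set of barriers belongs in these notes. The endo ortho entry is a barrier of 12.3 kcal/mol in electronic energy above the separated molecules at B3LYP-D3(BJ)/def2-SVP in the gas phase on the endo ortho path. Beside it stands a barrier of 11.6 kcal/mol in electronic energy above the separated molecules at B3LYP-D3(BJ)/def2-SVP in the gas phase on the exo meta path. Next comes a barrier of 11.9 kcal/mol in electronic energy above the separated molecules at B3LYP-D3(BJ)/def2-SVP in the gas phase on the endo meta path. The fourth entry is a barrier of 12.8 kcal/mol in electronic energy above the separated molecules at B3LYP-D3(BJ)/def2-SVP in the gas phase on the exo ortho path.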